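`COC(=O)[C@@H]1C[C@H:2]2[N:3]=[N:5][C@:7]1(C)[N:4]=[N:1]2>>COC(=O)[C@@H]1C[CH:2]=[N:3][N:5]=[C:7]1C.[N:1]#[N:4]`

`CCC[C@H]1C[C@@H:2]2[N:3]=[N:5][C@@:7]1(C)[N:4]=[N:1]2>>CCC[C@H]1C[CH:2]=[N:3][N:5]=[C:7]1C.[N:1]#[N:4]`

The two reactions shown share their class: either one, taken from left to right as drawn, is a retro-Diels-Alder loss of dinitrogen from the bridged adduct of an azine and an alkene or allene.

The methoxycarbonyl member and the propyl member share one reacting core. On the left-hand side of each stands a single bicyclic molecule with bridgehead carbons C2 and C7, of which C2 carries a hydrogen and C7 a methyl group. Three bridges join these two carbons. One runs from C2 through N3 and N5 to C7, with a double bond between the two nitrogens; a second runs from C2 through N1 and N4 to C7, again with a double bond between the two nitrogens; the third consists of a methylene carbon and a substituted ring carbon. On the right-hand side of each stand two molecules: a six-membered ring holding C2, N3, N5 and C7, and dinitrogen, made up of N1 and N4. C7-N4 and N1-C2 break. C7-N5 and C2-N3 each rise to a double bond, N3-N5 drops to a single bond, and N4-N1 rises to a triple bond. The one changed group is the substituent on the ring carbon of the third bridge: a methoxycarbonyl group in the methoxycarbonyl member, a propyl group in the propyl member. That carbon is bonded to C7 and to the methylene carbon, and the methylene carbon is bonded to C2. On both sides the group stands next to C7, with the methylene carbon between its ring carbon and C2.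

A reaction energy is, for both members, the difference between the separate, relaxed molecules of the two sides, left-hand side subtracted from right-hand side; neither the kind of energy nor the level changes: each number is an electronic reaction energy at B3LYP-D3(BJ)/def2-SVP; reaction energies are ranked with their signs, the more negative being the lower, and not ranked at 1.0 kcal/mol or less apart; the structures of reactants and products were optimised once, in the gas phase, and both media use them.

The reaction energies in the gas phase are -33.6 kcal/mol (the methoxycarbonyl member) and -32.1 kcal/mol (the propyl member); the methoxycarbonyl member's reaction energy is the lower of the two, by 1.5 kcal/mol.

For the reaction energy in a conductor-like polarizable continuum model of acetonitrile the calculation returns -34.0 kcal/mol for the methoxycarbonyl member and -32.7 kcal/mol for the propyl member: the methoxycarbonyl member is lower in reaction energy by 1.3 kcal/mol.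

The difference, the propyl member's reaction energy less the methoxycarbonyl member's, is itself a reaction energy: that of a formal exchange, the propyl member's reaction run forwards and the methoxycarbonyl member's run backwards.

On going from the gas phase to the conductor-like model of acetonitrile the reaction energy of the methoxycarbonyl member shifts by -0.4 kcal/mol, the one of the propyl member by -0.6 kcal/mol; that takes the difference from +1.5 kcal/mol to +1.3 kcal/mol: a change of 0.2 kcal/mol.

From 385 reactions of this class 416 pairs were formed and counted: 0.3 kcal/mol is the median size of a difference's change, 2.4 kcal/mol that of a reaction energy's shift; in eight pairs out of ten the change is 0.7 kcal/mol or less; a lower member can be named in the gas phase in 191 pairs: in the conductor-like model of acetonitrile the same member is lower in 157, the other in none, and the call is too close in 34; this pair is one of the pairs counted for the class.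

In the case of one more pair from this class, the difference in the gas phase is kept as the estimate in the conductor-like model of acetonitrile, with 0.7 kcal/mol either way covering eight cases out of ten; of the 191 ranked pairs the ranking survives in 157; a difference changes by 0.3 kcal/mol in the median, a reaction energy on its own shifts by 2.4 kcal/mol: at least twice as much; the 0.7 kcal/mol reflects how the differences scatter, not how accurate the continuum model is.

The rule, applied to this pair, misses by 0.2 kcal/mol, within the 0.7 kcal/mol allowed; the ranking is the same both times: the methoxycarbonyl member lies lower in the gas phase and in the conductor-like model of acetonitrile.

How often such an estimate holds was counted on some computed cases of the class; for further cases it may hold less often.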